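`C[C:6](C)=[S+:8][O-:2].Fc1cc(F)cc([C:5]#[CH:7])c1`

The ring of atoms in which the bonds change has five members, C6, S8, O2, C7 and C5, and the step is drawn as `C[C:6](C)=[S+:8][O-:2].Fc1cc(F)cc([C:5]#[CH:7])c1>>C[C:6]1(C)[S:8][O:2][CH:7]=[C:5]1c1cc(F)cc(F)c1`. As drawn, from left to right, this step is a 1,3-dipolar cycloaddition of a sulfine (a thiocarbonyl oxide) to an alkyne. The left side holds two molecules. The sulfine `C[C:6](C)=[S+:8][O-:2]` is built on a chain of three heavy atoms, C6, S8 and O2, with a formal positive charge on S8 and a formal negative charge on O2. Two methyl groups sit on C6, which carries no hydrogen. The second molecule, `[CH:7]#[C:5]c1cc(F)cc(F)c1`, is a terminal alkyne: C7 bears the one alkyne hydrogen, and C5 bears a phenyl ring. That ring carries two fluorine atoms, each meta to the ring carbon attached to C5. The right side holds one molecule, the neutral five-membered ring `C[C:6]1(C)[S:8][O:2][CH:7]=[C:5]1c1cc(F)cc(F)c1`, in which no atom bears a formal charge. Two bonds are new on this side. C6-C5 forms between the methyl-bearing carbon of the sulfine and the aryl-bearing carbon of the alkyne, and O2-C7 forms between the sulfine oxygen and the hydrogen-bearing carbon of the alkyne. The double bond C6-S8 drops to a single bond. The triple bond C5-C7 drops to a double bond, which lies within the ring. C6 is a quaternary carbon on the product side, and the aryl group stands on the ring carbon C5 directly bonded to it.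

Geometries, harmonic frequencies and energies are all computed at B3LYP-D3(BJ)/def2-SVP in the gas phase; throughout this class two molecules become one; a reaction energy here is the product side's energy less the reactant side's, taken between the separate, relaxed molecules of the two sides. In electronic energy the reaction energy is -57.4 kcal/mol, with zero-point energy -53.0 kcal/mol: this step's correction comes to +4.4 kcal/mol. The correction is a change in zero-point energy, the energy that every vibration keeps even at absolute zero: two molecules end as one, so free motion has turned into further vibrations, and the product side holds more zero-point energy. Class aside, over 22,029 computed steps in which two molecules become one, none larger than 28 non-hydrogen atoms, the median of the corrections is +4.5 kcal/mol and four in five fall between +3.4 kcal/mol and +5.6 kcal/mol; without a class to go by, the estimate is the electronic reaction energy plus 4.5 kcal/mol, give or take 1.1 kcal/mol. That margin comes from the classes counted, most of them cycloadditions, and holds less often outside them. Within the class, over 679 counted steps, the correction has its median at +4.3 kcal/mol; +3.8 kcal/mol to +4.8 kcal/mol holds four of five; the step told here stands inside that range. The reaction energy with zero-point energy of a further step of this class is estimated by its electronic reaction energy plus 4.3 kcal/mol, the margin being 0.5 kcal/mol (how far that range reaches from its median); the margins told here describe the correction's spread, not the reaction energy's accuracy. For this step the coarser estimate is -52.9 kcal/mol, the computed value -53.0 kcal/mol: 0.1 kcal/mol away, inside the coarser rule's margin of 1.1 kcal/mol. The class's rule on this step: -57.4 kcal/mol plus 4.3 kcal/mol gives -53.1 kcal/mol, 0.1 kcal/mol from the computed -53.0 kcal/mol, inside the class's margin of 0.5 kcal/mol; the two estimates are equally close. Oxidised sulfur needs a larger basis than def2-SVP. B3LYP-D3(BJ)/def2-SVP puts this step's electronic reaction energy too low: on the same geometries ωB97M-V/def2-TZVP gives -45.9 kcal/mol.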